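The forecaster's first thought on seeing the two structures was of a concerted group transfer of the ene type. It reasoned that one molecule would hand over a hydrogen and a carbon at once. Partner A is `C[CH:8](C)C`, which bears H8 and C8, and partner B is `[NH:5]=[C:10]=[C:3](N)[CH:1]=[O:6]`, which bears C1, C3, N5, O6 and C10. C8 is the tertiary carbon of partner A, and H8 is the hydrogen on it. In partner B, C10 stands between C3 and N5 with a double bond to each. C3 also bears the amino group and C1, and C1 is the aldehyde carbon with its double bond to O6. Two bonds must form, C8-C10 and O6-H8, and one must break, C8-H8. In the drawn product, C3-C1 rises to a double bond, while C1-O6 and C10-C3 each drop to a single bond. The double bond C10-N5 is drawn on both sides of the reaction.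

The forecaster pictured C8, H8, O6, C1, C3 and C10 as a six-membered ring at the transition state. That ring would leave N5 outside. The forecaster thought C10 an electrophilic site, and it reasoned that the carbonyl at C1 would activate it further through C3. The three methyl groups on C8 were expected to weaken the breaking bond and to stabilise positive character developing on C8. The forecaster reasoned that the hydrogen would move toward an oxygen on its way to becoming a hydroxyl group. The forecaster judged the drawback to lie in breaking a saturated carbon-hydrogen bond with no prior polarisation, and it expected the tertiary centre to meet an encumbered central carbon, a mistaken premise, as C10 is a fairly open sp carbon bonded only to C3 and N5. The forecaster reasoned that these two costs would set the height of the barrier. The forecaster expected the hydrogen transfer to be advanced at the saddle point, while the carbon-carbon bond should still be long. It concluded that the transition state would be central.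

The two bonds that form come first. The new carbon-carbon bond ends up as C8-C10 at 1.54 Å at the product end of the path, and the optimised saddle point has C8-C10 at 2.27 Å at the transition state. The forecast of 2.25 Å for C8-C10 came out 0.02 Å too short, which counts as a hit. The new bond from oxygen to hydrogen ends the path as O6-H8 at 0.97 Å at the product end of the path, and the same saddle point has O6-H8 at 1.29 Å at the transition state. The forecast of 1.30 Å for O6-H8 came out 0.01 Å too long, which counts as a hit. Next is the bond that breaks, which starts from C8-H8 at 1.10 Å at the reactant end of the path and stands at C8-H8 at 1.42 Å at the transition state.

Bond orders give a second view of the same structure. Charges are IAO charges and bond orders are Wiberg bond orders in the IAO basis, at B3LYP-D3(BJ)/def2-SVP. The three bonds that form or break show a bond order of 0.32 for C8-C10 at the transition state, a bond order of 0.38 for O6-H8 and a bond order of 0.38 for C8-H8. Along the chain of partner B stand a bond order of 1.37 for C1-O6 and a bond order of 1.43 for C3-C1. Around C10 the values are a bond order of 1.22 for C10-C3 and a bond order of 2.06 for C10-N5. In terms of progress, C8-C10 stands at 33% of its change in bond order. O6-H8 stands at 45% of its change in bond order, and C8-H8 stands at 59% of its change in bond order. At the transition state, C8-C10 is less advanced than C8-H8, and along the path C8-H8 and O6-H8 change together. Along the path the bonds change in one stage. On average the three forming and breaking bonds stand at 46% of their change in bond order at the transition state, with a synchronicity of 0.86 at the transition state. The blind forecast that the transition state would be central holds: the saddle point is central.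

Charge comes next, atom by atom, each value at the saddle point beside the value in the reactant. The migrating hydrogen carries 0.13 e on H8 at the reactant end of the path and 0.25 e on H8 at the transition state. The receiving oxygen has -0.41 e on O6 at the reactant end of the path and -0.46 e on O6 at the transition state. The tertiary carbon has -0.07 e on C8 at the reactant end of the path and -0.04 e on C8 at the transition state. The central carbon of the chain has 0.28 e on C10 at the reactant end of the path and 0.22 e on C10 at the transition state.

Energies remain. The level is ωB97M-V/def2-TZVP//B3LYP-D3(BJ)/def2-SVP in the gas phase and the energies are given in electronic energy, unless something else is named; a barrier is counted from the separated molecules. The frontier orbitals of the separated molecules open this part. Partner A has the HOMO of partner A at -8.7 eV at B3LYP-D3(BJ)/def2-SVP and the LUMO of partner A at 1.4 eV at B3LYP-D3(BJ)/def2-SVP. Partner B has the HOMO of partner B at -6.6 eV at B3LYP-D3(BJ)/def2-SVP and the LUMO of partner B at -1.4 eV at B3LYP-D3(BJ)/def2-SVP. The gap from the HOMO of partner B to the LUMO of partner A at B3LYP-D3(BJ)/def2-SVP, 7.9 eV, is larger than the gap from the HOMO of partner A to the LUMO of partner B at B3LYP-D3(BJ)/def2-SVP, 7.4 eV. Between the two molecules, partner A has given up 0.22 e of charge at the transition state, and partner B has taken up 0.22 e of charge at the transition state.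

Reaching the geometry of the saddle point costs each partner energy. The electronic distortion energy of partner A at B3LYP-D3(BJ)/def2-SVP in the gas phase, 37.0 kcal/mol, is larger than that of partner B, 29.7 kcal/mol. The 37.0 kcal/mol of electronic energy to distort partner A, the 29.7 kcal/mol of electronic energy to distort partner B and the electronic interaction energy of -17.2 kcal/mol between them add up to the barrier of 49.5 kcal/mol in electronic energy above the separated molecules at B3LYP-D3(BJ)/def2-SVP in the gas phase. The height of the barrier is the last item. On the geometries optimised at B3LYP-D3(BJ)/def2-SVP, the saddle point's and those of the minima on both sides, the barrier in electronic energy above the separated molecules in the gas phase comes to 49.5 kcal/mol at B3LYP-D3(BJ)/def2-SVP, 53.8 kcal/mol at M06-2X/def2-TZVP and 53.8 kcal/mol at ωB97M-V/def2-TZVP. The blind forecast of 38.0 kcal/mol for the barrier in electronic energy above the separated molecules at ωB97M-V/def2-TZVP//B3LYP-D3(BJ)/def2-SVP in the gas phase came out 15.8 kcal/mol too low.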